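Two bonds form in the reaction `Clc1ccc([C:8]#[N+:7][S-:9])cc1.CS[C:2]#[CH:1]>>CS[c:2]1[c:8](-c2ccc(Cl)cc2)[n:7][s:9][cH:1]1`: C8-C2 and S9-C1. None breaks outright, while C8-N7 drops to a double bond and C2-C1 drops to a double bond. One reactant is para-chlorobenzonitrile sulfide, `Clc1ccc([C:8]#[N+:7][S-:9])cc1`. Its reacting chain runs from the carbon C8 through the nitrogen N7 to the sulfur S9. As drawn, C8 is joined to N7 by a triple bond and N7 to S9 by a single bond, with a formal positive charge on N7 and a formal negative charge on S9. The one substituent on C8 is a benzene ring, and this ring bears a chlorine atom at the position para to C8. The other reactant is methyl ethynyl sulfide, `CS[C:2]#[CH:1]`. Its two alkyne carbons differ: C2 carries the sulfur atom of a methylsulfanyl group, and C1 is the terminal carbon with one hydrogen. This second sulfur atom is distinct from S9, and the methyl group stays attached to it throughout.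

The product is the isothiazole `CS[c:2]1[cH:1][s:9][n:7][c:8]1-c1ccc(Cl)cc1`, and it holds every atom of both reactants. Its ring has five members: one sulfur, one nitrogen and three carbons. Going round the ring from the sulfur, the atoms run S9, N7, C8, C2, C1 and back to S9. The chlorophenyl group remains on C8, the ring carbon next to N7, with its chlorine still para to C8. The methylsulfanyl group remains on C2, so the two substituents stand on neighbouring ring carbons. C1 keeps its hydrogen and stands next to S9.

59 reactions that we have computed ourselves make up a card of this reaction's class: each, as drawn, a 1,3-dipolar cycloaddition of a nitrile sulfide to an alkyne, each with a path that joins its two ends; all of them are computed here along the path that bonds the substituted carbon of the alkyne to the carbon end of the dipole, and vary in the group on the nitrile sulfide's carbon and in the group on the triple bond. A barrier counts from the separated molecules; all energies are electronic, at ωB97M-V/def2-TZVP//B3LYP-D3(BJ)/def2-SVP in the gas phase. On the card the middle eight tenths of the barriers run from 5.0 kcal/mol to 13.3 kcal/mol, around a median of 6.8 kcal/mol. As an estimate for a member left out, the median of the others has a mean absolute error of 3.2 kcal/mol; for 37% of the members it lies within two kcal/mol. This reaction's own estimate, made without it, is 6.8 kcal/mol. Its calculated barrier is 9.0 kcal/mol. Against the card's middle eight tenths this barrier lies inside the span. At 2.2 kcal/mol too low, the estimate's miss is smaller than the card's mean error of 3.2 kcal/mol. At the saddle point, C8-C2 measures 2.31 Å to 2.45 Å in eight of ten of the card's reactions, 2.40 Å by the card's estimate and 2.38 Å in the calculation; S9-C1 measures 2.55 Å to 2.75 Å in eight of ten of the card's reactions, 2.65 Å by the card's estimate and 2.62 Å in the calculation. As judged by how far its bonds have changed, the saddle point is early.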